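Two bonds form in `CC[N-:4]/[N+:3](C)=[N:9]/C.C[C:7]#[C:8]Br>>CC[N:4]1[N:3](C)[N:9](C)[C:8](Br)=[C:7]1C`: N9-C8 and N4-C7, both in the same step, while N9-N3 drops to a single bond and C8-C7 drops from a triple to a double bond. Nothing leaves: every atom of the two reactants is present in the product. One reactant, `CC[N-:4]/[N+:3](C)=[N:9]/C`, is an open chain of three nitrogen atoms, and each of the three carries one carbon group. N4, at one end of the chain, bears an ethyl group and a formal negative charge. N3, in the middle, bears a methyl group and a formal positive charge. N9, at the other end, bears a methyl group and is doubly bonded to N3. The two formal charges cancel, and the molecule as a whole is neutral. The other reactant, `C[C:7]#[C:8]Br`, has a triple bond between two carbon atoms, each with one substituent: C7 bears a methyl group and C8 a bromine atom. Neither of these carbons has a hydrogen atom. The product, `CC[N:4]1[N:3](C)[N:9](C)[C:8](Br)=[C:7]1C`, is a five-membered ring of three nitrogen atoms and two carbon atoms, in the sequence N4, N3, N9, C8, C7 and back to N4. Its one ring double bond lies between the two carbons, and it is drawn with no formal charges. Each group stays on the atom that carried it in the reactants: the ethyl group on N4, methyl groups on N3, N9 and C7, and the bromine atom on C8. None of these groups enters the ring. In the product, the carbon with the bromine atom is therefore the ring neighbour of the nitrogen N9 with its methyl group, and the carbon with the methyl group is the ring neighbour of the nitrogen N4 with its ethyl group. The three nitrogen atoms stand side by side on one stretch of the ring, and all five ring atoms carry a substituent.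

This reaction's class has a card, which rests on 36 reactions of our own computing; each is, as drawn, a 1,3-dipolar cycloaddition of an azimine to an alkyne, and has a path that joins its two ends; all of them pair an azimine with a disubstituted alkyne or ethyne; the card was counted without this reaction, of which the same holds. At ωB97M-V/def2-TZVP//B3LYP-D3(BJ)/def2-SVP in the gas phase, all energies are electronic; a barrier counts from the separated molecules. Eight of ten barriers of the card lie between 8.0 kcal/mol and 21.5 kcal/mol; the median, 13.7 kcal/mol, is the estimate for this reaction. With each member left out in turn, the median of the others misses its barrier by 3.5 kcal/mol on the mean and comes within two kcal/mol for 53% of them. For this reaction the calculation gives a barrier of 17.3 kcal/mol. That lies inside the span of the card's middle eight tenths. The estimate came out 3.6 kcal/mol too low, a miss about as large as the card's mean error of 3.5 kcal/mol. At the saddle point, for N9-C8 the card's middle eight tenths run from 2.08 Å to 2.20 Å; the median of all, 2.16 Å, is the estimate; the calculated length, 2.18 Å, lies 0.02 Å from it; for N4-C7 the card's middle eight tenths run from 2.12 Å to 2.22 Å; the median of all, 2.19 Å, is the estimate; the calculated length, 2.22 Å, lies 0.03 Å from it. The estimate has the two forming bonds equally long to within 0.03 Å; in the calculation N4-C7 is the longer. By how far its bonds have changed, this is an early transition state.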